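Question: what is the barrier of the step `C[CH:4]=[N+:3]=[N-:1].CCS[CH:2]=[CH2:7]>>CCS[C@H:2]1[N:1]=[N:3][C@@H:4](C)[CH2:7]1`, when one saddle point can be quoted as several correct numbers?

On the left, C4 carries a methyl group and a hydrogen and is bonded to N3, the middle atom of the diazo unit, whose end atom is N1. On the right, C2 carries the sulfur atom with its ethyl group, and C7 is the unsubstituted methylene end of the double bond. Two bonds form, C4-C7 and N1-C2. C4-N3 drops to a single bond, and C7-C2 drops to a single bond. The product is a ring of five atoms that holds a nitrogen-nitrogen double bond. The step drawn here, read from left to right, is a 1,3-dipolar cycloaddition of a diazo compound to an alkene.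

How high does the saddle point stand above the separated molecules? And how far does that figure move when the kind of energy, the level or the medium changes?

Any answer needs a stated reference: energies are given in electronic energy at ωB97M-V/def2-TZVP//B3LYP-D3(BJ)/def2-SVP in the gas phase and a barrier is counted from the separated molecules, unless something else is named. For this saddle point the calculation finds a barrier that comes to 13.2 kcal/mol above the separated molecules, in electronic energy at ωB97M-V/def2-TZVP//B3LYP-D3(BJ)/def2-SVP in the gas phase.

Now the kind of energy changes while the structures stay. Zero-point energy comes in with a barrier that comes to 15.1 kcal/mol above the separated molecules, in electronic energy with zero-point energy at ωB97M-V/def2-TZVP//B3LYP-D3(BJ)/def2-SVP in the gas phase, and the barrier, counted from the separated molecules, rises by 1.9 kcal/mol when electronic energy with zero-point energy takes the place of electronic energy at B3LYP-D3(BJ)/def2-SVP in the gas phase. Enthalpy brings a barrier that comes to 14.2 kcal/mol above the separated molecules, in enthalpy at ωB97M-V/def2-TZVP//B3LYP-D3(BJ)/def2-SVP in the gas phase, and the barrier, counted from the separated molecules, moves by 1.0 kcal/mol when enthalpy takes the place of electronic energy at B3LYP-D3(BJ)/def2-SVP in the gas phase: the two values count as about the same. Free energy brings a barrier that comes to 27.6 kcal/mol above the separated molecules, in free energy (harmonic, 1 atm) at ωB97M-V/def2-TZVP//B3LYP-D3(BJ)/def2-SVP in the gas phase, and the barrier, counted from the separated molecules, rises by 14.4 kcal/mol when free energy (harmonic, 1 atm) takes the place of electronic energy at B3LYP-D3(BJ)/def2-SVP in the gas phase. A separate treatment of the low modes yields a barrier that comes to 28.2 kcal/mol above the separated molecules, in free energy (low modes after Grimme, 1 atm) at ωB97M-V/def2-TZVP//B3LYP-D3(BJ)/def2-SVP in the gas phase, and the barrier, counted from the separated molecules, rises by 15.0 kcal/mol when free energy (low modes after Grimme, 1 atm) takes the place of electronic energy at B3LYP-D3(BJ)/def2-SVP in the gas phase.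

The standard state of a free energy for dissolved molecules fixes the concentration of each species in place of its pressure. On that footing the harmonic treatment yields a barrier that comes to 25.7 kcal/mol above the separated molecules, in free energy (harmonic, 1 M) at ωB97M-V/def2-TZVP//B3LYP-D3(BJ)/def2-SVP in the gas phase, and the barrier, counted from the separated molecules, rises by 12.5 kcal/mol when free energy (harmonic, 1 M) takes the place of electronic energy at B3LYP-D3(BJ)/def2-SVP in the gas phase. The low-mode treatment on the same footing yields a barrier that comes to 26.3 kcal/mol above the separated molecules, in free energy (low modes after Grimme, 1 M) at ωB97M-V/def2-TZVP//B3LYP-D3(BJ)/def2-SVP in the gas phase, and the barrier, counted from the separated molecules, rises by 13.1 kcal/mol when free energy (low modes after Grimme, 1 M) takes the place of electronic energy at B3LYP-D3(BJ)/def2-SVP in the gas phase.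

What do other levels make of the same geometries? One set of structures, the saddle point and the minima on both sides as optimised at B3LYP-D3(BJ)/def2-SVP, gives a barrier in electronic energy above the separated molecules in the gas phase of 9.3 kcal/mol at B3LYP-D3(BJ)/def2-SVP, 11.7 kcal/mol at B3LYP-D3(BJ)/def2-TZVP, 12.7 kcal/mol at ωB97X-D/def2-SVP, 15.1 kcal/mol at ωB97X-D/def2-TZVP and 13.2 kcal/mol at ωB97M-V/def2-TZVP. With the geometry's own level as the reference, going from B3LYP-D3(BJ)/def2-SVP to B3LYP-D3(BJ)/def2-TZVP//B3LYP-D3(BJ)/def2-SVP, in electronic energy in the gas phase, raises the barrier, counted from the separated molecules, by 2.4 kcal/mol. In the same comparison, going from B3LYP-D3(BJ)/def2-SVP to ωB97X-D/def2-SVP//B3LYP-D3(BJ)/def2-SVP, in electronic energy in the gas phase, raises the barrier, counted from the separated molecules, by 3.4 kcal/mol, and going from B3LYP-D3(BJ)/def2-SVP to ωB97X-D/def2-TZVP//B3LYP-D3(BJ)/def2-SVP, in electronic energy in the gas phase, raises the barrier, counted from the separated molecules, by 5.8 kcal/mol.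

What does a continuum medium do to the barrier? At B3LYP-D3(BJ)/def2-SVP, in electronic energy, the SMD (solvation model based on density) continuum model of acetonitrile in place of the gas phase moves the barrier, counted from the separated molecules, by 0.2 kcal/mol: the two values count as about the same. For the remaining two models, at B3LYP-D3(BJ)/def2-SVP, in electronic energy, a conductor-like polarizable continuum model of toluene in place of the gas phase moves the barrier, counted from the separated molecules, by 0.6 kcal/mol: the two values count as about the same, and at B3LYP-D3(BJ)/def2-SVP, in electronic energy, the SMD (solvation model based on density) continuum model of toluene in place of the gas phase moves the barrier, counted from the separated molecules, by 0.1 kcal/mol: the two values count as about the same.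

Where does the step lead? The path ends with a reaction energy of -29.3 kcal/mol between the minima at the two ends of the path, in electronic energy at B3LYP-D3(BJ)/def2-SVP in the gas phase. The step closes with a reaction energy of -36.9 kcal/mol between the minima at the two ends of the path, in electronic energy at ωB97M-V/def2-TZVP//B3LYP-D3(BJ)/def2-SVP in the gas phase.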